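`C[C:4]([CH3:6])=[C:2](C)[CH-:7][N+:1]#[C:8]c1ccncc1>>C[C:4](=[CH2:6])/[C:2](C)=[CH:7]\[N:1]=[CH:8]\c1ccncc1`

`C[C:4]([CH3:6])=[C:2](C)[CH-:7][N+:1]#[C:8]C#N>>C[C:4](=[CH2:6])/[C:2](C)=[CH:7]\[N:1]=[CH:8]\C#N`

The two reactions drawn here belong to one class: read from left to right, each is a [1,6] shift of hydrogen from a methyl group, cis to the dipole on the far carbon of the vinyl group, to the nitrile carbon of a C-vinyl nitrile ylide, giving a 2-azatriene.

The single change between the two structures is the group on C8: the 4-pyridyl member has a pyridine ring there, joined through the ring carbon opposite the ring nitrogen, and the cyano member has a cyano group. Note for later: C8 is itself a reacting atom, so the changed group sits directly on an atom that gains a bond. Each reactant is a chain running C8, N1, C7, C2, C4, with a formal positive charge on N1 and a formal negative charge on C7. C7 carries one hydrogen, C2 carries a methyl group, and C4 carries two methyl groups, one of which has C6 as its carbon and holds H6. In both members, H6-C8 forms and H6-C6 breaks. C6-C4 rises to a double bond, C4-C2 drops to a single bond, and C2-C7 rises to a double bond. Neither the pyridine ring nor the cyano group has a drawn bond change of its own. Each product is a neutral azatriene, with C6 as a terminal methylene at one end and C8 at the other, doubly bonded to N1 and bearing H6 and the group.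

A gap is called only where it is larger than 1.0 kcal/mol; all barriers here come from one level, B3LYP-D3(BJ)/def2-SVP, in the gas phase; either member's barrier starts from the reactant at its lowest located minimum; both kinds of energy are computed on one set of geometries, optimised at B3LYP-D3(BJ)/def2-SVP, with the harmonic frequencies from there; the free energies are for 298.15 K, each molecule taken as an ideal gas at 1 atm.

The barriers in electronic energy are 11.7 kcal/mol for the 4-pyridyl member and 13.9 kcal/mol for the cyano member; the 4-pyridyl member's is the lower by 2.2 kcal/mol.

In free energy, the 4-pyridyl member has a barrier of 13.2 kcal/mol and the cyano member one of 13.5 kcal/mol: the two lie 0.3 kcal/mol apart, too close to call.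

Between electronic energy and free energy the two barriers move by +1.5 kcal/mol (the 4-pyridyl member) and -0.4 kcal/mol (the cyano member); the gap between the two, counted as the cyano member's barrier less the 4-pyridyl member's, changes from +2.2 kcal/mol to +0.3 kcal/mol, by 1.9 kcal/mol.

Taking the counted pairs of the class together, 123 pairs of 113 reactions, by size, the median move is 0.7 kcal/mol for a barrier and 0.3 kcal/mol for a gap, and eight gaps of ten move by 0.8 kcal/mol or less; of the 40 pairs whose gap is called in electronic energy, the order in free energy is the same in 30, the reverse in none and too close to call in 10; the class's count takes in this pair too.

With a further pair of the class in view, what the gap is in electronic energy serves as the estimate in free energy, and eight of ten stay within 0.8 kcal/mol of that; the barriers themselves move at least twice as far: 0.7 kcal/mol in the median against 0.3 kcal/mol; how true the harmonic treatment is lies outside these numbers.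

The gap of this pair moves by 1.9 kcal/mol, which lies beyond the 0.8 kcal/mol that covers eight cases of ten; the 4-pyridyl member has the lower barrier in electronic energy; in free energy the two are too close to call.

How often such an estimate holds was counted on some computed cases of the class; for further cases it may hold less often.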